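`CC(C)=[C:2]1[O:5][C:9](=O)[C@@H:1]1c1ncco1`

Which bonds have to be made and broken among C1, C2, O5 and C9? The step to read is `CC(C)=[C:2]1[O:5][C:9](=O)[C@@H:1]1c1ncco1>>CC(C)=[C:2]=[CH:1]c1ncco1.O=[C:9]=[O:5]`.

The step drawn here, read from left to right, is a loss of carbon dioxide from a 4-alkylidene beta-lactone to an allene.

What stands on each side? On the left is one molecule, `CC(C)=C1OC(=O)[C@@H]1c1ncco1`, whose lactone is a four-membered ring. On the right are two molecules: the allene `CC(C)=C=Cc1ncco1` and carbon dioxide, `O=C=O`.

Which bonds are gone? Two break. C1-C9 joined the ring carbon bearing hydrogen to the carbonyl carbon, and O5-C2 joined the ring oxygen to the alkylidene carbon. Neither side of the drawing shows a bond between atoms that were unconnected on the left.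

What is new on the product side? C1-C2 rises to a double bond, and C2 becomes the central carbon of the allene. C9-O5 also rises to a double bond, and C9 ends up as the carbon of carbon dioxide.

What sits at the reacting atoms? C1 carries one hydrogen and an oxazole ring, attached through the ring carbon between nitrogen and oxygen. C1 is drawn as a stereocentre in the lactone, and the allene is drawn with no stereo mark. C2 has a double bond to the carbon bearing two methyl groups. C9 carries the carbonyl oxygen, which becomes the second oxygen of carbon dioxide.

The geometries, the harmonic frequencies and the energies all come from one level, B3LYP-D3(BJ)/def2-SVP in the gas phase; a reaction energy here is the product side's energy less the reactant side's, taken between the separate, relaxed molecules of the two sides; the class is one in which one molecule becomes two; each species counts as an ideal gas at 1 atm, 298.15 K. This step's reaction energy is -3.0 kcal/mol in electronic energy and -16.7 kcal/mol in free energy: a correction of -13.7 kcal/mol. The entropy term alone comes to -11.9 kcal/mol: two molecules move and turn freely where one did, and what was vibration is now free motion; the rest of the correction, -1.8 kcal/mol, is zero-point energy and thermal enthalpy.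

Over all 8,144 computed steps in which one molecule becomes two, whatever their class, none larger than 24 non-hydrogen atoms, the median correction is -15.1 kcal/mol, four in five from -17.1 kcal/mol to -13.3 kcal/mol; for a step whose class is not counted, that gives: electronic reaction energy less 15.1 kcal/mol, margin 2.0 kcal/mol. That margin comes from the steps counted, most of which lose a small molecule, and does not hold for every class: many steps that split a molecule take off about 18 kcal/mol. Among 60 counted steps of this class the median correction is -14.1 kcal/mol; -14.3 kcal/mol to -13.6 kcal/mol holds four in five; the step told here stands inside that range. On a further step of the class the estimate of the reaction energy in free energy is its electronic reaction energy less 14.1 kcal/mol, give or take 0.5 kcal/mol, as far as that range reaches from the median; the two margins come from how far the corrections scatter; the error of the level itself is in neither.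

This step by the coarser rule: -18.1 kcal/mol, against -16.7 kcal/mol from the calculation, a gap of 1.4 kcal/mol, inside that rule's margin of 2.0 kcal/mol. Worked with the class's median, -3.0 kcal/mol less 14.1 kcal/mol comes to -17.1 kcal/mol, 0.4 kcal/mol from the computed -16.7 kcal/mol, inside the class's margin of 0.5 kcal/mol; of the two the class's rule lands nearer.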